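Which bonds change in this step, and what does its barrier come to?

Let's take it patiently and start with what sits at the reacting atoms in the drawing: `C1CC([CH2:6][N+:1]#[C-:3])C1>>C1CC([CH2:6][C:3]#[N:1])C1`.

The step drawn here, read from left to right, is a rearrangement of an isocyanide to a nitrile.

Take the left side group by group. C6 is a methylene carbon: it bears two hydrogens and is bonded to a carbon of a saturated ring. That ring has four carbons. The ring carbon bonded to C6 carries one hydrogen, and the other three ring carbons are unlabelled methylene carbons, with none of their bonds on the list of changes.

The remaining bond of C6 joins it to N1. N1 bears a formal positive charge and no hydrogen; it has a single bond to C6 and a triple bond to C3. C3 stands at the end of the chain, with a formal negative charge, and the triple bond to N1 is the only bond it has. The two formal charges cancel, and the molecule is neutral overall. Counted from the ring, the chain runs C6, N1, C3.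

Now the changes. C6-C3 forms and C6-N1 breaks, so one bond forms, one bond breaks, and C6 is the atom they share. The triple bond between N1 and C3 is drawn in both structures, and both structures hold the same atoms.

What is new in the product is the bond from C6 to C3: C3 now bears C6 and the triple bond to N1, N1 stands at the end of the chain, and neither atom carries a formal charge.

In this class one molecule passes through the saddle point; level, geometries and harmonic frequencies: B3LYP-D3(BJ)/def2-SVP, gas phase; both barriers count from the reactant at its lowest located minimum.

Zero-point energy is what a molecule's vibrations keep at absolute zero; a barrier takes in its change from starting point to saddle point.

43.6 kcal/mol in electronic energy, 41.7 kcal/mol with zero-point energy: a correction of -1.9 kcal/mol.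

In the 192 reactions counted for this class the median correction is -1.6 kcal/mol, four in five from -1.8 kcal/mol to -1.6 kcal/mol.

For a further reaction of the class: its electronic barrier less 1.6 kcal/mol, margin 0.2 kcal/mol: enough in at least four of five counted reactions.

For this reaction the median correction gives 42.0 kcal/mol, the computed barrier 41.7 kcal/mol: a gap of 0.3 kcal/mol, outside the margin.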